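`CC(C)C[S@H+:9][SiH2-:8]`

The reactant carries an isobutyl group on sulfur S9, and the methylene end of that group is joined directly to this atom. S9 also bears H9 and is bonded to silicon Si8, which carries two further hydrogens. As drawn, S9 has a formal positive charge and Si8 a formal negative charge, so the two charges stand on neighbouring atoms. The step as drawn is `CC(C)C[S@H+:9][SiH2-:8]>>CC(C)C[S:9][SiH3:8]`. In the product, neither S9 nor Si8 has a formal charge, Si8 holds three hydrogens, and the isobutyl group is still on S9. One bond forms and one breaks: Si8-H9 is the new bond, and S9-H9 is lost. As drawn, from left to right, this step is a shift of a hydrogen from sulfur to silicon in the Lewis adduct of a silylene with a single thiol molecule, the second half of the insertion into the S-H bond, computed in the gas phase.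

How high is the saddle point between these two structures? Does a single figure answer that, or does the answer depend on the kind of energy quoted? Which way does the figure move at each change of kind? Here the level is ωB97M-V/def2-TZVP//B3LYP-D3(BJ)/def2-SVP in the gas phase, energies are told in electronic energy and a barrier is measured from the reactant at its lowest located minimum, save where something else is named. On this basis the step faces a 19.3 kcal/mol barrier above the reactant at its lowest located minimum, in electronic energy at ωB97M-V/def2-TZVP//B3LYP-D3(BJ)/def2-SVP in the gas phase.

The same saddle point can be quoted in further kinds of energy, taken here in sequence. The next kind brings a 17.1 kcal/mol barrier above the reactant at its lowest located minimum, in electronic energy with zero-point energy at ωB97M-V/def2-TZVP//B3LYP-D3(BJ)/def2-SVP in the gas phase. The geometry level offers a parallel figure: at B3LYP-D3(BJ)/def2-SVP in the gas phase, electronic energy with zero-point energy in place of electronic energy lowers the barrier, counted from the reactant at its lowest located minimum, by 2.2 kcal/mol. The sequence continues with a 16.9 kcal/mol barrier above the reactant at its lowest located minimum, in enthalpy at ωB97M-V/def2-TZVP//B3LYP-D3(BJ)/def2-SVP in the gas phase. Free energy then enters, and the step shows a 17.5 kcal/mol barrier above the reactant at its lowest located minimum, in free energy (harmonic, 1 atm) at ωB97M-V/def2-TZVP//B3LYP-D3(BJ)/def2-SVP in the gas phase. The treatment of the low modes is the next choice, and the calculation arrives at a 17.4 kcal/mol barrier above the reactant at its lowest located minimum, in free energy (low modes after Grimme, 1 atm) at ωB97M-V/def2-TZVP//B3LYP-D3(BJ)/def2-SVP in the gas phase.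

One choice remains. The standard state of a free energy is the reference concentration of dissolved species, or the reference pressure of a gas, to which the quoted value refers. With the harmonic treatment, this choice leads to a 17.5 kcal/mol barrier above the reactant at its lowest located minimum, in free energy (harmonic, 1 M) at ωB97M-V/def2-TZVP//B3LYP-D3(BJ)/def2-SVP in the gas phase. With the treatment of the low modes, the step has a 17.4 kcal/mol barrier above the reactant at its lowest located minimum, in free energy (low modes after Grimme, 1 M) at ωB97M-V/def2-TZVP//B3LYP-D3(BJ)/def2-SVP in the gas phase.

Where does the step lead? The path has a -44.9 kcal/mol reaction energy between the minima at the two ends of the path, in electronic energy at ωB97M-V/def2-TZVP//B3LYP-D3(BJ)/def2-SVP in the gas phase. It also has a -43.9 kcal/mol reaction energy between the minima at the two ends of the path, in electronic energy at B3LYP-D3(BJ)/def2-SVP in the gas phase.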